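Start where the forecaster started. The forecaster could see the structures, the bonds that change, the level, the medium and what was asked; it could see no number of the calculation. Here is what you and the forecaster have in front of you: `C[N+:9](=[CH2:5])[CH2-:1].CC(=O)N(C)C[C:7]#[CH:2]>>CC(=O)N(C)C[C:7]1=[CH:2][CH2:5][N:9](C)[CH2:1]1`. The step drawn here, read from left to right, is a 1,3-dipolar cycloaddition of an azomethine ylide to an alkyne. Partner A is `[CH2:5]=[N+:9]([CH2-:1])C`, which bears C1, C5 and N9, and partner B is `[CH:2]#[C:7]CN(C)C(C)=O`, which bears C2 and C7.

Read the drawing with me. In partner A a methyl group sits on N9, and N9 is bonded to C1 and to C5. Partner B is a terminal alkyne: C2 bears the hydrogen, and C7 bears the methylene group that leads on to the amide nitrogen. What has to happen? C5-C2 forms and C1-C7 forms. The drawn product holds a five-membered ring.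

What would you reason from here? The forecaster reasoned that partner A should be very reactive. It thought that partner B had no electron-withdrawing group and that the step should be neither strongly biased nor strongly accelerated. It expected the count from the complex of the two partners to raise the barrier somewhat. And the new bonds? It expected C1-C7 to be slightly longer than C5-C2 since the amide-bearing methylene on C7 should hinder that end. The forecaster judged the step strongly exothermic since a pi bond and a charge-separated ylide would give way to two sigma bonds. It concluded that the transition state should be early and that the forming bonds should be long. The forecaster concluded with a single figure for the barrier and a single figure for each forming bond.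

Now open the calculation. Energies are given in electronic energy at ωB97M-V/def2-TZVP//B3LYP-D3(BJ)/def2-SVP in the gas phase and a barrier is counted from the complex of the two partners, unless something else is named. The saddle point has a single imaginary frequency of 210i cm-1, and the path runs in one stage. How high is the climb to it? With the saddle point and the minima on both sides kept as optimised at B3LYP-D3(BJ)/def2-SVP, the barrier in electronic energy above the complex of the two partners in the gas phase comes to 1.3 kcal/mol at B3LYP-D3(BJ)/def2-SVP, 2.1 kcal/mol at B3LYP-D3(BJ)/def2-TZVP, 2.2 kcal/mol at M06-2X/6-311+G(d,p), 2.3 kcal/mol at ωB97X-D/def2-SVP and 2.2 kcal/mol at ωB97M-V/def2-TZVP. The blind forecast of 10.0 kcal/mol for the barrier in electronic energy above the complex of the two partners at ωB97M-V/def2-TZVP//B3LYP-D3(BJ)/def2-SVP in the gas phase proved 7.8 kcal/mol too high.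

What does the whole step deliver? For the two ends of the path the calculation finds a -84.7 kcal/mol reaction energy between the minima at the two ends of the path, in electronic energy at ωB97M-V/def2-TZVP//B3LYP-D3(BJ)/def2-SVP in the gas phase. What does it cost to bring the partners into shape? The electronic distortion energy of partner B at B3LYP-D3(BJ)/def2-SVP in the gas phase, 4.2 kcal/mol, is larger than that of partner A, 3.1 kcal/mol. Against that cost stands an electronic interaction energy of -12.1 kcal/mol between the two distorted partners at the transition state at B3LYP-D3(BJ)/def2-SVP in the gas phase. And the frontier orbitals? The gap from the HOMO of partner B to the LUMO of partner A at B3LYP-D3(BJ)/def2-SVP, 6.7 eV, is larger than the gap from the HOMO of partner A to the LUMO of partner B at B3LYP-D3(BJ)/def2-SVP, 4.6 eV.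

Turn to the geometry, and take the bond to C2. The optimised structure has C5-C2 measuring 2.57 Å at the transition state. The forecast of 2.30 Å for C5-C2 proved 0.27 Å too short. On the other side of the ring you find C1-C7 measuring 2.57 Å. The forecast of 2.40 Å for C1-C7 proved 0.17 Å too short. For scale, the finished ring has C5-C2 measuring 1.50 Å at the product end of the path and C1-C7 measuring 1.51 Å.

You can also look at the same saddle point through its electrons. Bond orders are Wiberg bond orders in the IAO basis and charges are IAO charges, at B3LYP-D3(BJ)/def2-SVP. How far have the new bonds come? The calculation shows C5-C2 with a bond order of 0.18 at the transition state and C1-C7 with a bond order of 0.17. The two forming bonds have made 14% of their change in bond order on average. C5-C2 and C1-C7 are about equally far along at the transition state. The blind forecast that the transition state would be early holds: the saddle point is early.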